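`C/[CH:5]=[N:9]\N.C=[C:6](C)[NH2:8]`

The bonds to be made and broken run between N8, C5, C6 and N9 in `C/[CH:5]=[N:9]\N.C=[C:6](C)[NH2:8]>>C=[C:6](C)[N:9](N)[CH:5](C)[NH2:8]`. The class of this step gathers steps that start from two molecules, drawn from a public data set and recomputed at one level, in each of which, as here, two carbon-nitrogen bonds form, a carbon-nitrogen bond breaks and a carbon-nitrogen double bond becomes a single bond. For the class it counts which bonds change and which of them share an atom, nothing else in the molecules; no member has more than 10 non-hydrogen atoms.

Now look with me at the two molecules you start from. What is the one with C5? It is a hydrazone: C5 bears a methyl group and one hydrogen and is doubly bonded to N9, and N9 bears an amino group. And the other? It is an enamine: C6 bears a methyl group, has a double bond to a methylene end, and carries the amino nitrogen N8 with its two hydrogens. Which atom should you watch? Watch N8, the atom that changes its carbon: C6-N8 breaks and N8-C5 forms. C6 takes N9 as its new partner, and C6-N9 forms. C5-N9 drops to a single bond. At the saddle point the reacting atoms N8, C5, N9 and C6 make up a ring of four atoms. What is new in the product, `C=[C:6](C)[N:9](N)[CH:5](C)[NH2:8]`? N9 now bears C5, C6 and its amino group; C5 now bears N8, N9, a methyl group and one hydrogen; C6 now bears N9 in the place of N8.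

Both barriers count from the separated molecules, at B3LYP-D3(BJ)/def2-SVP, with geometries and harmonic frequencies of that level, as ideal gases at 298.15 K and 1 atm each; in this class two molecules meet at the saddle point. A free energy of activation holds more than the electronic barrier: the changes in zero-point energy and thermal enthalpy, and the entropy change times minus the temperature. In free energy the barrier of this step reads 77.7 kcal/mol, in electronic energy 64.1 kcal/mol: they differ by the correction, +13.6 kcal/mol. Taken alone the entropy term amounts to +13.6 kcal/mol; joining two freely moving molecules into one unit at the saddle point trades translation and rotation for vibration. 102 of this class's steps give a median correction of +13.9 kcal/mol; their middle four fifths span +12.0 kcal/mol to +15.1 kcal/mol; the step told here lies inside that range. For a further step of the class: its electronic barrier plus 13.9 kcal/mol, margin 1.9 kcal/mol: enough in at least four of five counted steps. This step's own sum, 78.0 kcal/mol, misses the computed 77.7 kcal/mol by 0.3 kcal/mol: inside the margin.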